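In `COc1ccc(C[CH2:3][C:7](=O)[CH:8]=[N+:4]=[N-:2])cc1>>COc1ccc(C[CH2:3][CH:8]=[C:7]=O)cc1.[N:4]#[N:2]`, C3-C8 forms. C3-C7 breaks. C8-N4 breaks. As drawn, from left to right, this step is a Wolff rearrangement.

The reactant, `COc1ccc(C[CH2:3][C:7](=O)[CH:8]=[N+:4]=[N-:2])cc1`, is a diazo ketone built on a benzene ring. The ring carries a methoxy group and, para to it, a chain of two methylene groups that ends at the carbonyl carbon C7. C3 is the methylene carbon bonded to C7; the other methylene group links C3 to the ring. C7 bears the carbonyl oxygen and has C3 and C8 as its carbon neighbours. C8 bears one hydrogen and is doubly bonded to N4, which in turn is doubly bonded to the terminal nitrogen N2. As drawn, N4 has a formal positive charge and N2 a formal negative charge, and the molecule as a whole is neutral. The labelled atoms form one unbranched chain: C3, C7, C8, N4, N2.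

One molecule gives two. Once C8-N4 breaks, N4 and N2 stand apart from the carbon skeleton as molecular nitrogen, `[N:4]#[N:2]`, and N4-N2 rises to a triple bond. The other product, `COc1ccc(C[CH2:3][CH:8]=[C:7]=O)cc1`, is a ketene. Its new features are the C3-C8 bond and the C7-C8 bond, which rises to a double bond. C7 now bears two double bonds, one to oxygen and one to C8, and no single-bonded substituent. C8 bears its hydrogen and C3. Neither product carries a formal charge. The methoxy group, the ring and the benzylic methylene group appear unchanged in the ketene.

Counted from the reactant at its lowest located minimum; in this class one molecule passes through the saddle point; all at B3LYP-D3(BJ)/def2-SVP in the gas phase, the geometries and harmonic frequencies too. Added here is the change in zero-point energy, the energy that a molecule's vibrations keep even at absolute zero. This reaction's barrier: 44.1 kcal/mol in electronic energy, 40.4 kcal/mol with zero-point energy; the correction is -3.7 kcal/mol. Four in five of 104 counted reactions of the class show a correction from -3.9 kcal/mol to -3.3 kcal/mol, median -3.6 kcal/mol. What to try on a further reaction of the class: take off 3.6 kcal/mol, allow a margin of 0.3 kcal/mol; at least four cases in five stayed inside that. Here: 40.5 kcal/mol with the median correction, 40.4 kcal/mol by the calculation: 0.1 kcal/mol apart, inside the margin.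

How often such an estimate holds was counted on some computed cases of the class; for further cases it may hold less often.

This step's electronic barrier is better taken from ωB97M-V/def2-TZVP, which on the same geometries gives 34.2 kcal/mol.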